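`N#C[C:4]#[N+:9][O-:7].CC(=O)/[CH:1]=[CH:2]/Cl>>CC(=O)[C@H:1]1[O:7][N:9]=[C:4](C#N)[C@@H:2]1Cl`

`N#C[C:4]#[N+:9][O-:7].CC(=O)/[CH:1]=[CH:2]/C(F)(F)F>>CC(=O)[C@H:1]1[O:7][N:9]=[C:4](C#N)[C@@H:2]1C(F)(F)F`

Read from left to right, both reactions drawn here are of one class: each is a 1,3-dipolar cycloaddition of a nitrile oxide to an alkene.

One thing separates the two drawings: the chloro member has a chlorine atom on C2 of the alkene, and the trifluoromethyl member has a trifluoromethyl group, attached through its carbon, in that same place. All the rest is common to both. One partner is a nitrile oxide with a cyano group on C4. C4 is triple-bonded to N9, and N9 is bonded to O7, with the positive charge drawn on N9 and the negative charge on O7. The other partner is an alkene: C1 bears an acetyl group, C2 bears the varied group, and these two groups are drawn on opposite sides of the double bond C2-C1. In both reactions two new bonds form, C4-C2 and O7-C1. C2-C1 drops to a single bond, and C4-N9 goes from a triple to a double bond. No atom leaves. The varied group sits directly on a reacting atom: C2 is the carbon that takes the new bond to C4. Each product is a five-membered ring of O7, N9, C4, C2 and C1. It carries the cyano group on C4, the varied group on C2 and the acetyl group on C1.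

One set of geometries, from B3LYP-D3(BJ)/def2-SVP, serves both levels; gaps of 1.0 kcal/mol or less are left uncalled; every barrier below is an electronic energy in the gas phase; the two barriers have the same kind of zero: the separated molecules. At B3LYP/def2-SVP, the chloro member has a barrier of 17.2 kcal/mol and the trifluoromethyl member one of 14.3 kcal/mol: the two lie 2.9 kcal/mol apart, and the trifluoromethyl member has the lower barrier. At B3LYP-D3(BJ)/def2-SVP the calculation gives 9.8 kcal/mol for the chloro member and 6.9 kcal/mol for the trifluoromethyl member; between the two lies a gap of 2.9 kcal/mol, the trifluoromethyl member being the lower. Between B3LYP/def2-SVP and B3LYP-D3(BJ)/def2-SVP the two barriers move by -7.4 kcal/mol (the chloro member) and -7.4 kcal/mol (the trifluoromethyl member): taken as the trifluoromethyl member's barrier less the chloro member's, the gap is -2.9 kcal/mol before the change and after, the same to the tenth. For the 781 pairs counted in this class, which 884 reactions make up, the sizes of the moves have these medians: 7.6 kcal/mol for a barrier, 0.5 kcal/mol for a gap; for eight of ten gaps the move is 1.2 kcal/mol or less; among the 420 pairs with a called gap at B3LYP/def2-SVP the order is the same at B3LYP-D3(BJ)/def2-SVP for 353, the other way round for 8 and too close to call for 59; this pair is one of those counted. If a further pair of this class is in question, the gap at B3LYP/def2-SVP stands for the gap at B3LYP-D3(BJ)/def2-SVP, give or take 1.2 kcal/mol in eight cases of ten; the barriers themselves move at least twice as far: 7.6 kcal/mol in the median against 0.5 kcal/mol; what is counted is what the change of level does to a pair's gap, not the error of either level. With 0.0 kcal/mol, the move of this pair's gap lies within the allowance of 1.2 kcal/mol; the trifluoromethyl member has the lower barrier at B3LYP/def2-SVP and at B3LYP-D3(BJ)/def2-SVP alike: the order holds.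

How often such an estimate holds was counted on some computed cases of the class; for further cases it may hold less often.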